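Let us put the step on the board: `COC(OC)[CH2:6][C:9](=[O:3])[N-:5][Cl:4]>>COC(OC)[CH2:6][N:5]=[C:9]=[O:3].[Cl-:4]`. Three drawn bonds are at stake. C6-N5 forms, C6-C9 breaks and N5-Cl4 breaks. C9-N5 rises to a double bond. We can read the rest straight off the drawing. C6 is a methylene carbon, and it carries the carbon with the two methoxy groups. It starts on the carbonyl carbon C9 and ends on N5. N5 carries the formal negative charge on the left, and on the right that charge sits on the free chloride Cl4.

As drawn, from left to right, this step is a Hofmann rearrangement of an N-haloamide anion to an isocyanate and a halide ion.

What the drawing leaves open is the height of the saddle point between these two ends. How high is it? And when we say the barrier, which number do we mean? Which energy, counted from which structure, at which level, in which medium? Let us fix one convention and then vary one choice at a time.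

We start from this convention: what follows is electronic energy at ωB97M-V/def2-TZVP on geometries from B3LYP-D3(BJ)/ma-def2-SVP (with p functions on hydrogen) in a conductor-like polarizable continuum model of water wherever nothing else is named, with each barrier counted from the reactant at its lowest located minimum; the geometries were optimised in that medium too. For our saddle point the calculation finds a barrier in electronic energy above the reactant at its lowest located minimum at ωB97M-V/def2-TZVP//B3LYP-D3(BJ)/ma-def2-SVP (with p functions on hydrogen) in a conductor-like polarizable continuum model of water that comes to 23.5 kcal/mol.

Now we hold the saddle point and both minima still, and we change only the method that prices them. With the saddle point and the minima on both sides kept as optimised at B3LYP-D3(BJ)/ma-def2-SVP (with p functions on hydrogen), the barrier in electronic energy above the reactant at its lowest located minimum in a conductor-like polarizable continuum model of water comes to 17.4 kcal/mol at B3LYP-D3(BJ)/ma-def2-SVP (with p functions on hydrogen), 18.7 kcal/mol at B3LYP-D3(BJ)/def2-TZVP, 23.8 kcal/mol at M06-2X/def2-TZVP, 22.3 kcal/mol at PBE0-D3(BJ)/def2-TZVP and 23.5 kcal/mol at ωB97M-V/def2-TZVP. Each of those five numbers belongs to one and the same saddle point.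

The medium is our next choice. How much of the barrier depends on the continuum, and on which continuum? We begin with the first of three. Going from the gas phase to a conductor-like polarizable continuum model of dichloromethane at B3LYP-D3(BJ)/ma-def2-SVP (with p functions on hydrogen), both on the geometries optimised in a conductor-like polarizable continuum model of water, in electronic energy, lowers the barrier, counted from the reactant at its lowest located minimum, by 5.4 kcal/mol. A second continuum comes next. Going from the gas phase to a conductor-like polarizable continuum model of acetonitrile at B3LYP-D3(BJ)/ma-def2-SVP (with p functions on hydrogen), both on the geometries optimised in a conductor-like polarizable continuum model of water, in electronic energy, lowers the barrier, counted from the reactant at its lowest located minimum, by 6.2 kcal/mol. Last comes the continuum of our convention. Going from the gas phase to a conductor-like polarizable continuum model of water at B3LYP-D3(BJ)/ma-def2-SVP (with p functions on hydrogen), both on the geometries optimised in a conductor-like polarizable continuum model of water, in electronic energy, lowers the barrier, counted from the reactant at its lowest located minimum, by 6.4 kcal/mol.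

And where does the path lead, once the isocyanate `COC(CN=C=O)OC` and the chloride `[Cl-]` stand at its far end? The step ends with a -37.0 kcal/mol reaction energy in electronic energy between the minima at the two ends of the path at ωB97M-V/def2-TZVP//B3LYP-D3(BJ)/ma-def2-SVP (with p functions on hydrogen) in a conductor-like polarizable continuum model of water. The path closes on a -44.0 kcal/mol reaction energy in electronic energy between the minima at the two ends of the path at B3LYP-D3(BJ)/ma-def2-SVP (with p functions on hydrogen) in a conductor-like polarizable continuum model of water.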